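`c1cncc([C:5](COC/[CH:2]=[CH:1]/[CH:7]=[CH2:8])=[CH2:9])c1`

C5 carries a pyridyl ring and is double-bonded to the methylene end C9. A three-atom tether runs from C5 through a methylene group, an oxygen and a second methylene group to C2. C2 is double-bonded to C1, C1 is joined to C7, and C7 is double-bonded to the methylene end C8. Drawn in full, the step is `c1cncc([C:5](COC/[CH:2]=[CH:1]/[CH:7]=[CH2:8])=[CH2:9])c1>>c1cncc([C@:5]23COC[C@H:2]2[CH:1]=[CH:7][CH2:8][CH2:9]3)c1`. The step drawn here, read from left to right, is an intramolecular Diels-Alder reaction.

Two bonds form, C8-C9 and C2-C5. C7-C1 rises to a double bond, while C8-C7, C1-C2 and C9-C5 each drop to a single bond. The product holds a five-membered ring with the oxygen in it, fused to a six-membered ring.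

What should the structures lead one to expect? The forecaster reasoned that the chain from C2 to C8 was essentially unactivated and the alkene at C5 only weakly activated. It expected the tether to bring C2 near C5 and to lower the barrier somewhat. It expected the pyridyl group to lower the barrier a little more. The forecaster reasoned that the tether would pull C2 toward C5. It expected partial bonding at C8-C9 to leave radical character at C5, spread into the pyridyl ring, and allylic character across C7, C1 and C2. The forecaster concluded that this stabilization would win, so C8-C9 should change before C2-C5. It also expected a central transition state and a path in one stage.

Energies are given in electronic energy at B3LYP-D3(BJ)/def2-SVP in the gas phase, unless something else is named, and a barrier is counted from the minimum at the reactant end of the path. By bond order is meant the Wiberg bond order in the IAO basis, by charge the IAO charge.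

How do C8-C9 and C2-C5 stand on the climb? At 23% of the stretch of the path in which the bonds change the electronic energy at B3LYP-D3(BJ)/def2-SVP in the gas phase is 14.5 kcal/mol above the minimum at the reactant end of the path, with C8-C9 at 2.40 Å (bond order 0.18), C2-C5 at 2.58 Å (0.10).

Where does the transition state lie? The transition state lies at 42% of the stretch of the path in which the bonds change. The blind forecast that the transition state would be central does not hold: judged by how far the bond changes have come, the transition state is early.

How high is that saddle point? The calculation gives a barrier in electronic energy above the minimum at the reactant end of the path at B3LYP-D3(BJ)/def2-SVP in the gas phase that comes to 17.9 kcal/mol. Beside it stands a barrier in electronic energy above the minimum at the reactant end of the path at ωB97M-V/def2-TZVP//B3LYP-D3(BJ)/def2-SVP in the gas phase that comes to 23.3 kcal/mol. The blind forecast of 24.0 kcal/mol for the barrier in electronic energy above the minimum at the reactant end of the path at B3LYP-D3(BJ)/def2-SVP in the gas phase came out 6.1 kcal/mol too high.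

Do the two new bonds change together or one after the other? At the transition state, C8-C9 is further along than C2-C5. C8-C9 reaches half of its change at 45% of the stretch of the path in which the bonds change, and C2-C5 reaches half of its change at 59% of that stretch. On the sequence, the blind forecast that C8-C9 would change before C2-C5 along the path has the numbers leaning its way: they put C8-C9 ahead, though not by enough on every measure for a firm call. The forecast that the path would run in one stage holds: the path runs in one stage.

What do C8-C9 and C2-C5 show at the next point of the path? At 50% of the stretch of the path in which the bonds change the electronic energy at B3LYP-D3(BJ)/def2-SVP in the gas phase is 16.7 kcal/mol above the minimum at the reactant end of the path, with C8-C9 at 2.00 Å (bond order 0.61), C2-C5 at 2.36 Å (0.35). At 50% of that stretch the path is not yet at its end: the energy there lies 49.5 kcal/mol above the minimum at the product end of the path. The step has a -32.8 kcal/mol reaction energy in electronic energy between the minima at the two ends of the path at B3LYP-D3(BJ)/def2-SVP in the gas phase.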